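How does a ring close when `[CH2:8]=[S+:9][O-:1]` meets `[CH2:2]=[CH2:3]`, and how high is the climb?

Start with the ring of atoms in which the bonds change. At the transition state the reacting atoms form a ring of five atoms. You can sketch it by going round from C8 to S9, to O1, to C3, to C2, and back to C8. Three of these atoms come from `[CH2:8]=[S+:9][O-:1]`: C8 is joined by a double bond to S9, which bears a positive formal charge, and S9 is joined to O1, which bears a negative formal charge. The other molecule, `[CH2:2]=[CH2:3]`, brings C2 and C3, joined by a double bond.

Now compare this with the product, `[CH2:2]1[CH2:3][O:1][S:9][CH2:8]1`, which carries no formal charge. In it, C8 is bonded to S9 and C2, S9 to O1, O1 to C3, and C3 to C2. Two bonds must form, C8-C2 and O1-C3. C8-S9 drops to a single bond, and C2-C3 drops to a single bond.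

That leaves three things open, and we can take them one at a time. Where on the path does the transition state lie? How high is it? And do C8-C2 and O1-C3 change together or one after the other?

Before we walk along the path, two conventions are needed. Throughout, energies are given in electronic energy at B3LYP-D3(BJ)/def2-SVP in the gas phase, unless something else is named, and a barrier is counted from the complex of the two partners. Also, the bond orders are of Wiberg's kind, in the IAO basis.

Keep your eye on the two bonds that form, and read each length beside its bond order. The place to look at is the saddle point of the path. The transition state lies at 42% of the stretch of the path in which the bonds change. There, at 42% of the stretch of the path in which the bonds change the electronic energy at B3LYP-D3(BJ)/def2-SVP in the gas phase is 14.0 kcal/mol above the complex of the two partners, with C8-C2 at 2.20 Å (bond order 0.40), O1-C3 at 2.24 Å (0.30). Judged by how far the bond changes have come, the transition state is early.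

Next comes the height of that saddle point. The climb comes out as a barrier in electronic energy above the complex of the two partners at B3LYP-D3(BJ)/def2-SVP in the gas phase that comes to 14.0 kcal/mol. Beside it stands a barrier in electronic energy above the complex of the two partners at ωB97M-V/def2-TZVP//B3LYP-D3(BJ)/def2-SVP in the gas phase that comes to 22.6 kcal/mol.

Now for the remaining question: how do the two new bonds stand to each other along the path? For each of them, the calculation marks one place on the way. C8-C2 is half changed at 49% of the stretch of the path in which the bonds change, and O1-C3 is half changed at 57% of that stretch. The path has a single stage.

All that remains is the product end of the path, where the same two distances and bond orders are worth reading once more. Near the end of the stretch, at 97% of the stretch of the path in which the bonds change the electronic energy at B3LYP-D3(BJ)/def2-SVP in the gas phase is 31.7 kcal/mol below the complex of the two partners, with C8-C2 at 1.59 Å (bond order 0.99), O1-C3 at 1.65 Å (0.88).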